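The forecaster pictured a six-membered cyclic array on seeing `C[CH2:7][CH:1](N)[NH:8][N:3]=[CH2:9]`. The drawn structures fix what has to happen. H7 sits on C7, the methylene carbon next to C1. C1 carries the amino group and is joined through N8 and N3 to the terminal methylene carbon C9. Counting H7, C7, C1, N8, N3 and C9 gives a ring of six reacting atoms. Within it C9-H7 forms, H7-C7 breaks and N8-C1 breaks. C1-C7 rises to a double bond, N3-N8 rises to a double bond, and C9-N3 drops to a single bond. The molecule thereby splits into two fragments, `[H]/[N:8]=[N:3]/[CH3:9]` and `C/[CH:7]=[CH:1]\N`.

The forecaster reasoned that a hydrogen transfer of this kind would proceed without charged intermediates. It reasoned that two sigma bonds would have to stretch along with the transfer, so that the step should not be cheap. The amino group on C1 was thought to ease the cost. In the forecaster's view its lone pair could donate into the developing C1-C7 double bond, and it could also weaken N8-C1 by pushing electron density toward C1. The forecaster judged the carbon substituent on C7 a mild donor that should slightly ease the departure of H7. From these points the forecaster concluded that the barrier should be that of a typical fragmentation of this type, moderated by the amino group.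

On the position of the saddle point, the forecaster assumed a reaction energy close to zero or mildly positive. It inferred that the transition state should therefore lie near the middle of the path, and that H7 would be found roughly midway between C7 and C9. The forecaster expected the new bond to C9 to be a little longer than the old bond to C7.

The geometry comes before any energy. In the starting minimum the calculation gives H7-C7 measuring 1.10 Å at the reactant end of the path and N8-C1 measuring 1.47 Å. At the saddle point it gives lengths of 1.45 Å for C9-H7 and 1.32 Å for H7-C7 and 2.38 Å for N8-C1 at the transition state. For the two bonds to the migrating hydrogen, H7-C7 at the transition state, 1.32 Å, is shorter than C9-H7, 1.45 Å.

How far each bond has changed is a question for the electronic structure, and the charges are IAO charges and the bond orders are of Wiberg's kind, in the IAO basis, at B3LYP-D3(BJ)/def2-SVP. For the two breaking bonds, the bond order of N8-C1 at the transition state, 0.24, is smaller than that of H7-C7, 0.50. The calculation also finds a bond order of 0.39 for C9-H7 at the transition state. Expressed as progress, N8-C1 has covered 74% of the way to its product bond order, while H7-C7 has covered 47% of the way to its product bond order and C9-H7 has covered 42% of the way to its product bond order. As an overall figure, the three forming and breaking bonds have made 55% of their change in bond order on average. Regarding the sequence, along the path N8-C1 changes before H7-C7, and along the path C9-H7 lags behind N8-C1. All the same, along the path the bonds change in one stage. The three bonds that only alter their order appear at the saddle point with a bond order of 1.32 for C1-C7 at the transition state, a bond order of 1.57 for N3-N8 and a bond order of 1.35 for C9-N3.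

The charges show where electron density sits while N8-C1 opens. On the nitrogen the calculation gives a charge of -0.25 e on N8 at the reactant end of the path and a charge of -0.40 e on N8 at the transition state. On the carbon it leaves, the calculation gives a charge of 0.11 e on C1 at the reactant end of the path and a charge of 0.04 e on C1 at the transition state. The migrating hydrogen carries a charge of 0.12 e on H7 at the reactant end of the path and a charge of 0.17 e on H7 at the transition state.

With the geometry described, the energies can be taken up, and what follows is electronic energy at M06-2X/def2-TZVP on geometries from B3LYP-D3(BJ)/def2-SVP in the gas phase wherever nothing else is named, with each barrier counted from the minimum at the reactant end of the path. The calculation gives a 53.5 kcal/mol barrier in electronic energy above the minimum at the reactant end of the path at M06-2X/def2-TZVP//B3LYP-D3(BJ)/def2-SVP in the gas phase. For the fragmentation as a whole it gives a reaction energy of 17.2 kcal/mol in electronic energy between the minima at the two ends of the path at M06-2X/def2-TZVP//B3LYP-D3(BJ)/def2-SVP in the gas phase. At this level the fragmentation is more uphill than the forecaster assumed.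

The four items of the forecast can now be taken one by one. On the height of the barrier: the blind forecast of 40.0 kcal/mol for the barrier in electronic energy above the minimum at the reactant end of the path at M06-2X/def2-TZVP//B3LYP-D3(BJ)/def2-SVP in the gas phase came out 13.5 kcal/mol too low. On the place of the saddle point along the path: the blind forecast that the transition state would be central holds: this is a central transition state. On the forming bond to hydrogen: the blind forecast of 1.42 Å for C9-H7 at the transition state came out 0.03 Å too short, which counts as a hit. On the breaking bond to hydrogen: the forecast of 1.38 Å for H7-C7 came out 0.06 Å too long, which counts as a hit.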